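I start with what is drawn. `CC(=O)c1ccc(/[CH:4]=[CH:3]/[CH2:8][N:2]=[N+:1]=[N-:5])cc1>>CC(=O)c1ccc([C@H:4]([CH:3]=[CH2:8])[N:5]=[N+:1]=[N-:2])cc1` On the left, a benzene ring carries an acetyl group and, opposite it, a three-carbon chain. C4 sits on the ring. C4 is double-bonded to C3, and that double bond is drawn trans. C3 is joined to C8. C8 is a methylene end, and it carries the azide through N2. The azide runs N2, N1, N5, with N5 as its free end. On the right, the ring and the acetyl group stand unchanged. C4 now bears a hydrogen, the ring, N5 and a vinyl group made of C3 and C8. C4 is a stereocentre there. C3 stays in the middle of the three carbons on both sides. The azide still has three nitrogens, but N5 is now the attached atom and N2 the free one.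

The reacting atoms make a chain of six: C4, C3, C8, N2, N1, N5. The new bond joins the two ends of this chain. N5-C4 forms. N2-C8 breaks. C8-C3 rises to a double bond. C3-C4 drops to a single bond. As drawn, from left to right, this step is a [3,3]-sigmatropic shift of an allylic azide (Winstein rearrangement).

What is open I take up along the path. I fix my terms now. The level is B3LYP-D3(BJ)/def2-SVP in the gas phase and the energies are given in electronic energy, unless something else is named; a barrier is counted from the minimum at the reactant end of the path. The bond orders are of Wiberg's kind, in the IAO basis.

I begin at the reactant end. I look at N5 and C4, and at N2 and C8. At 2% of the stretch of the path in which the bonds change the electronic energy at B3LYP-D3(BJ)/def2-SVP in the gas phase is 9.5 kcal/mol above the minimum at the reactant end of the path, with N5-C4 at 2.64 Å (bond order 0.04), N2-C8 at 1.54 Å (0.87).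

Where does the transition state lie? Judged by how far the bond changes have come at the transition state, 54% on average (under 40% early, over 60% late), the transition state is central; the per cent of the stretch says where it lies on the way, which is another measure. The transition state comes at 52% of the stretch of the path in which the bonds change.

How high is the climb? It comes to a barrier of 25.7 kcal/mol in electronic energy above the minimum at the reactant end of the path at B3LYP-D3(BJ)/def2-SVP in the gas phase. Beside it I put a barrier of 28.2 kcal/mol in electronic energy above the minimum at the reactant end of the path at ωB97M-V/def2-TZVP//B3LYP-D3(BJ)/def2-SVP in the gas phase.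

Now I read N5-C4 and N2-C8 at that place. At 52% of the stretch of the path in which the bonds change the electronic energy at B3LYP-D3(BJ)/def2-SVP in the gas phase is 25.7 kcal/mol above the minimum at the reactant end of the path, with N5-C4 at 2.13 Å (bond order 0.34), N2-C8 at 2.24 Å (0.28).

The point at 52% of that stretch is not the path's end: its energy stands 21.3 kcal/mol above the minimum at the product end of the path. The calculation finds a reaction energy in electronic energy between the minima at the two ends of the path at B3LYP-D3(BJ)/def2-SVP in the gas phase that comes to 4.4 kcal/mol.

Do N2-C8 and N5-C4 change together or one after the other? Along the path N2-C8 changes before N5-C4. I take N2-C8 by itself: N2-C8 reaches half of its change at 36% of the stretch of the path in which the bonds change. Then N5-C4: N5-C4 reaches half of its change at 63% of that stretch. I compare the two bonds once more at the transition state. N2-C8 is further along than N5-C4 at the transition state. As for the profile, the path has a single stage.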